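The groups around the reacting atoms can be read from the drawing: `CC(=O)N(C)[C@H]1C[C@H:4]2[N:9]=[N:2][C@@H:1]1[CH:8]=[N:5]2>>CC(=O)N(C)[C@H]1C[CH:4]=[N:5][CH:8]=[CH:1]1.[N:2]#[N:9]`. C1 and C4 are the two bridgeheads of a bicyclic frame. C1 bears N2 and C8, and its third ring neighbour is a carbon that carries an amide nitrogen with an acetyl and a methyl group. C4 bears N9 and N5, and its third ring neighbour is a methylene carbon joined to that amide-bearing carbon. N2 and N9 form the azo bridge, and N5 and C8 form the imine bridge. The drawing demands two breaks, C1-N2 and N9-C4, and N2-N9 leaves as dinitrogen. In the remaining ring, C1-C8 rises to a double bond, C4-N5 rises to a double bond, and N5-C8 drops to a single bond. That six-membered ring keeps the methylene carbon and the amide-bearing carbon as its two saturated positions.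

The step drawn here, read from left to right, is a retro-Diels-Alder loss of dinitrogen from the bridged adduct of an azine and an alkene or allene.

The forecaster pictured the two carbon-nitrogen bonds stretching in one concerted, nearly synchronous motion. The forecaster reasoned that the growing triple bond and the emerging conjugation would ease the saddle point. The forecaster reasoned that the step would release energy through the triple bond of dinitrogen and the conjugated ring. The forecaster judged that the two saturated ring carbons would interrupt that conjugation and temper the release.

Unless something else is named, an energy here is an electronic energy at ωB97M-V/def2-TZVP on geometries from B3LYP-D3(BJ)/def2-SVP in the gas phase and a barrier is counted from the reactant at its lowest located minimum. The calculation gives the saddle point a 12.9 kcal/mol barrier above the reactant at its lowest located minimum, in electronic energy at ωB97M-V/def2-TZVP//B3LYP-D3(BJ)/def2-SVP in the gas phase. The blind forecast of 18.0 kcal/mol for the barrier in electronic energy above the reactant at its lowest located minimum at ωB97M-V/def2-TZVP//B3LYP-D3(BJ)/def2-SVP in the gas phase lies 5.1 kcal/mol over the calculated value.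

The kinds of energy can now be taken in turn. With zero-point energy the climb comes out as a 10.8 kcal/mol barrier above the reactant at its lowest located minimum, in electronic energy with zero-point energy at ωB97M-V/def2-TZVP//B3LYP-D3(BJ)/def2-SVP in the gas phase. The enthalpy of activation is the heat content of the saddle point minus that of the reactant, with zero-point and thermal energy included at constant pressure. For this kind of energy the saddle point carries an 11.1 kcal/mol barrier above the reactant at its lowest located minimum, in enthalpy at ωB97M-V/def2-TZVP//B3LYP-D3(BJ)/def2-SVP in the gas phase. At B3LYP-D3(BJ)/def2-SVP in the gas phase, enthalpy in place of electronic energy lowers the barrier, counted from the reactant at its lowest located minimum, by 1.8 kcal/mol. The harmonic free energy yields a 10.4 kcal/mol barrier above the reactant at its lowest located minimum, in free energy (harmonic, 1 atm) at ωB97M-V/def2-TZVP//B3LYP-D3(BJ)/def2-SVP in the gas phase. Low modes treated after Grimme yield a 10.5 kcal/mol barrier above the reactant at its lowest located minimum, in free energy (low modes after Grimme, 1 atm) at ωB97M-V/def2-TZVP//B3LYP-D3(BJ)/def2-SVP in the gas phase. The standard state is the last variable, and the harmonic treatment there yields a 10.4 kcal/mol barrier above the reactant at its lowest located minimum, in free energy (harmonic, 1 M) at ωB97M-V/def2-TZVP//B3LYP-D3(BJ)/def2-SVP in the gas phase. Its counterpart with the Grimme treatment is a 10.5 kcal/mol barrier above the reactant at its lowest located minimum, in free energy (low modes after Grimme, 1 M) at ωB97M-V/def2-TZVP//B3LYP-D3(BJ)/def2-SVP in the gas phase.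

From which point is the climb counted? The path begins at a minimum of its own, and the saddle point carries a 12.9 kcal/mol barrier above the minimum at the reactant end of the path, in electronic energy at ωB97M-V/def2-TZVP//B3LYP-D3(BJ)/def2-SVP in the gas phase.

What remains is where the step leads. The path closes with a reaction energy that comes to -35.2 kcal/mol between the minima at the two ends of the path, in electronic energy at ωB97M-V/def2-TZVP//B3LYP-D3(BJ)/def2-SVP in the gas phase. The separated molecules show a reaction energy that comes to -35.2 kcal/mol between the separate, relaxed molecules of the two sides, in electronic energy at ωB97M-V/def2-TZVP//B3LYP-D3(BJ)/def2-SVP in the gas phase. The calculation also reports a reaction energy that comes to -32.7 kcal/mol between the minima at the two ends of the path, in electronic energy at B3LYP-D3(BJ)/def2-SVP in the gas phase. The blind forecast of -48.0 kcal/mol for the reaction energy in electronic energy between the separate, relaxed molecules of the two sides at ωB97M-V/def2-TZVP//B3LYP-D3(BJ)/def2-SVP in the gas phase lies 12.8 kcal/mol under the calculated value.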